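`CC(C)(C)OC[C:5]#[CH:9].C[S:7][OH:3]>>CC(C)(C)OC/[CH:5]=[CH:9]/[S@:7](C)=[O:3]`

`CCOC(=O)C[C:5]#[CH:9].C[S:7][OH:3]>>CCOC(=O)C/[CH:5]=[CH:9]/[S@:7](C)=[O:3]`

Taken from left to right as drawn, the one reaction is a syn addition of a sulfenic acid to an alkyne over five centres, giving the vinyl sulfoxide and so is the other.

Both reactions start from the same sulfenic acid, with a methyl group on S7, S7 joined to O3, and H3 on O3. Its partner in both is a terminal alkyne, with C5 triple-bonded to C9 and a hydrogen on C9. These two molecules make up each left-hand side, and a single molecule, the vinyl sulfoxide, stands on each right-hand side. The new bonds on the right-hand side, the same in the tert-butoxy member and the ethoxycarbonyl member, are C5-H3 and C9-S7, and O3-H3 is gone. C5-C9 is drawn as a triple bond on the left-hand side and as a double bond on the right-hand side. The sulfur-oxygen bond is drawn single on the left-hand side and double on the right-hand side. The one thing changed is the group on the methylene carbon attached to C5. The tert-butoxy member has a tert-butoxy group there, bound through its oxygen, and the ethoxycarbonyl member has an ethoxycarbonyl group, bound through its carbonyl carbon. On both sides of each reaction that group stands one carbon away from C5, with the methylene carbon between them.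

Both reaction energies are defined alike: the difference between the separate, relaxed molecules of the two sides, with the left-hand side subtracted; neither the level nor the medium changes: each number is a reaction energy at B3LYP-D3(BJ)/def2-SVP in the gas phase; lower means more negative or less positive, and a lower member is named only where the two differ by more than 1.0 kcal/mol; the four numbers rest on the structures optimised at B3LYP-D3(BJ)/def2-SVP, on which the harmonic frequencies are computed at the same level; in the zero-point-corrected energy each molecule's electronic energy is raised by the zero-point energy of its harmonic vibrations.

The tert-butoxy member's reaction energy in electronic energy amounts to -29.0 kcal/mol, the ethoxycarbonyl member's to -26.9 kcal/mol; the difference comes to 2.1 kcal/mol, and the lower value belongs to the tert-butoxy member.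

In the zero-point-corrected energy the tert-butoxy member shows a reaction energy of -26.4 kcal/mol, the ethoxycarbonyl member one of -23.9 kcal/mol, so that the tert-butoxy member lies 2.5 kcal/mol lower.

On paper, the ethoxycarbonyl member's reaction forwards and the tert-butoxy member's backwards add up to an exchange, whose energy is the ethoxycarbonyl member's reaction energy less the tert-butoxy member's.

Between electronic energy and the zero-point-corrected energy the shifts in reaction energy are +2.6 kcal/mol for the tert-butoxy member, +3.0 kcal/mol for the ethoxycarbonyl member; with its sign, the difference is +2.1 kcal/mol before and +2.5 kcal/mol after the change, 0.4 kcal/mol apart.

Within the class (217 counted pairs from 172 reactions), a reaction energy shifts by 2.9 kcal/mol in the median, a difference by 0.1 kcal/mol (sizes only); eight in ten differences change by 0.2 kcal/mol at most; of 144 pairs with a lower member in electronic energy, that member is still the lower in the zero-point-corrected energy in 143, the other one in none, and the call is too close in 1; this pair was itself counted.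

For a pair of the class that was not counted, take the difference as it stands in electronic energy and use that value in the zero-point-corrected energy: eight pairs out of ten stay within 0.2 kcal/mol; the lower member stays the lower in 143 of 144 pairs that can be ranked; for a single reaction energy the median shift is 2.9 kcal/mol, two times the difference's 0.1 kcal/mol or more; the accuracy of the harmonic treatment is not what these counts test.

This pair's own difference changes by 0.4 kcal/mol between the two settings, outside the rule's 0.2 kcal/mol; the ranking is the same both times: the tert-butoxy member lies lower in electronic energy and in the zero-point-corrected energy.

How often such an estimate holds was counted on some computed cases of the class; for further cases it may hold less often.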